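`COC(=O)C[N+:7](=[CH2:9])[O-:4].COC(=O)[C:2]#[N:5]`

The bonds to be made are C9-N5 and O4-C2, in the reaction `COC(=O)C[N+:7](=[CH2:9])[O-:4].COC(=O)[C:2]#[N:5]>>COC(=O)C[N:7]1[CH2:9][N:5]=[C:2](C(=O)OC)[O:4]1`. The step drawn here, read from left to right, is a 1,3-dipolar cycloaddition of a nitrone to a cyano group. In the nitrone `[CH2:9]=[N+:7]([O-:4])CC(=O)OC`, C9 is a methylene end doubly bonded to N7, N7 carries the formal positive charge and a side chain ending in an ester group, and O4 carries the formal negative charge. In `COC(=O)[C:2]#[N:5]`, C2 bears a second ester group and is triply bonded to N5. C9 joins N5 and O4 joins C2, so a ring of five atoms closes, made up of N7, C9, N5, C2 and O4. C9-N7 drops to a single bond. N5-C2 is drawn as a double bond on the right-hand side. In the ring compound `COC(=O)C[N:7]1[CH2:9][N:5]=[C:2](C(=O)OC)[O:4]1`, C9 is a methylene between N7 and N5, C2 carries O4, its ester group and the double bond to N5, and N7 keeps its side chain outside the ring and has no formal charge.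

Throughout, unless the sentence names something else, read every energy as electronic energy at B3LYP-D3(BJ)/def2-SVP in the gas phase and every barrier as measured from the complex of the two partners. In the same way, the bond orders are of Wiberg's kind, in the IAO basis. The path has a single stage.

How far apart do C9 and N5, and O4 and C2, stand near the start of the stretch? 3% of the way along the stretch of the path in which the bonds change, the electronic energy at B3LYP-D3(BJ)/def2-SVP in the gas phase lies 4.2 kcal/mol above the complex of the two partners; C9-N5 measures 2.58 Å (bond order 0.07), O4-C2 measures 2.38 Å (0.09). Where on the path does the transition state lie? The transition state lies at 52% of the stretch of the path in which the bonds change. At the saddle point the atoms to look at are again C9 and N5, and O4 and C2: 52% of the way along the stretch of the path in which the bonds change, the electronic energy at B3LYP-D3(BJ)/def2-SVP in the gas phase lies 14.0 kcal/mol above the complex of the two partners; C9-N5 measures 2.05 Å (bond order 0.40), O4-C2 measures 1.88 Å (0.43). How high does the path climb? The calculation gives a 14.0 kcal/mol barrier above the complex of the two partners, in electronic energy at B3LYP-D3(BJ)/def2-SVP in the gas phase, beside a 15.3 kcal/mol barrier above the complex of the two partners, in electronic energy at ωB97M-V/def2-TZVP//B3LYP-D3(BJ)/def2-SVP in the gas phase. How far has the change in bond order gone at the saddle point? At the transition state the two forming bonds stand, on average, at 39% of their change in bond order; under 40% counts as early and over 60% as late, so it is early; the per cent of the stretch measures something else, the place on the way.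

Next come the atoms of the new ring, with C9-N5 and O4-C2 in view once more: 98% of the way along the stretch of the path in which the bonds change, the electronic energy at B3LYP-D3(BJ)/def2-SVP in the gas phase lies 14.5 kcal/mol below the complex of the two partners; C9-N5 measures 1.54 Å (bond order 0.93), O4-C2 measures 1.41 Å (0.99). The point at 98% of that stretch is not the path's end: its energy stands 6.5 kcal/mol above the minimum at the product end of the path. The step as a whole has a -21.0 kcal/mol reaction energy between the minima at the two ends of the path, in electronic energy at B3LYP-D3(BJ)/def2-SVP in the gas phase.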